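`C[c:6]1c(=O)o[cH:1][cH:2][cH:9]1.CO[C:5]#[CH:4]`

Let us start at the board with the ring partner, `C[c:6]1c(=O)o[cH:1][cH:2][cH:9]1`, which is the same in all four members. The ring itself counts six atoms, one of them oxygen. A methyl group sits on C6, and C6 has the carbonyl carbon as one ring neighbour and C9 as the other. C1 carries one hydrogen and stands next to the ring oxygen, with C2 as its other neighbour. Facing this ring we draw a terminal alkyne. Its C4 carries a hydrogen in every member, and its C5 carries the group that varies. The labels stay the same in all four members, which lets us keep a single drawing in view.

Here is the methoxy case as drawn: `C[c:6]1c(=O)o[cH:1][cH:2][cH:9]1.CO[C:5]#[CH:4]>>CO[C:5]1=[CH:4][C@@:6]2(C)C(=O)O[C@@H:1]1[CH:2]=[CH:9]2`.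

Reading across the arrow, we see two bonds form, C6-C4 and C1-C5, and the drawing marks none that breaks. The triple bond C4-C5 becomes a double bond. C6-C9 and C2-C1 each drop to a single bond, and C9-C2 rises to a double bond. In the product C6 and C1 are thus joined by three links: the carbon pair C4 and C5, the carbon pair C9 and C2, and the carbonyl carbon with the ring oxygen.

What differs stands directly on C5, and C5 is itself a reacting atom, the one that bonds to C1. The four alkynes are `[CH:4]#[C:5]OC` for methoxy, `[CH:4]#[C:5]c1cccs1` for 2-thienyl, `[CH:4]#[C:5]SC` for methylthio and `[CH:4]#[C:5]C(F)(F)F` for trifluoromethyl. They fall into two pairs by the atom bonded to C5. In the methoxy and methylthio members that atom is oxygen and sulfur respectively, each carrying a methyl group. In the 2-thienyl and trifluoromethyl members it is carbon: a ring carbon next to sulfur in a five-membered ring, and a carbon bearing three fluorines.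

Three questions stay open for us. How high is the climb in each member? How far have C6-C4 and C1-C5 come at the saddle point? And which quantity changes from member to member along with the climb?

Before any number goes up on the board: barriers are counted from the separated molecules; unless something else is named they are given in electronic energy, in the gas phase, at ωB97M-V/def2-TZVP//B3LYP-D3(BJ)/def2-SVP.

How high, then? The lowest barrier in electronic energy above the separated molecules at ωB97M-V/def2-TZVP//B3LYP-D3(BJ)/def2-SVP in the gas phase in the series is 18.5 kcal/mol, for the trifluoromethyl member. Opposite it on the board we write that the highest barrier in electronic energy above the separated molecules at ωB97M-V/def2-TZVP//B3LYP-D3(BJ)/def2-SVP in the gas phase in the series is 23.6 kcal/mol, for the 2-thienyl member. The partner with oxygen on C5 comes out with a barrier of 21.4 kcal/mol in electronic energy above the separated molecules at ωB97M-V/def2-TZVP//B3LYP-D3(BJ)/def2-SVP in the gas phase for the methoxy member. The partner with sulfur on C5 has a barrier of 20.4 kcal/mol in electronic energy above the separated molecules at ωB97M-V/def2-TZVP//B3LYP-D3(BJ)/def2-SVP in the gas phase for the methylthio member. Across the four members we have a range of 5.1 kcal/mol between the lowest and the highest value of the barrier in electronic energy above the separated molecules at ωB97M-V/def2-TZVP//B3LYP-D3(BJ)/def2-SVP in the gas phase in the series.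

Now the saddle point itself, and a word on terms: by bond order is meant the Wiberg bond order in the IAO basis, by charge the IAO charge, at B3LYP-D3(BJ)/def2-SVP. Where on the path does it stand? The transition state is early in all four members. Do the two new bonds keep pace, member by member? At the transition state of the trifluoromethyl member, C1-C5 and C6-C4 are about equally far along. Likewise, at the transition state of the methylthio member, C6-C4 and C1-C5 are about equally far along. With oxygen on C5, C6-C4 stands at 28% of its change in bond order at the transition state of the methoxy member, and C1-C5 stands at 35% of its change in bond order. With the thienyl ring on C5, C6-C4 stands at 37% of its change in bond order at the transition state of the 2-thienyl member, and C1-C5 stands at 32% of its change in bond order.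

Charge comes next, one atom at a time, and we take C4, the alkyne carbon that bears hydrogen and bonds to C6. In rising order of the charge on C4 at the transition state: the methoxy member, -0.31 e; the methylthio member, -0.24 e; the 2-thienyl member, -0.20 e; the trifluoromethyl member, -0.15 e. Does that charge go along with the barrier here?

Among the four members, in three of the five pairs that differ in both, the lower barrier in electronic energy above the separated molecules at ωB97M-V/def2-TZVP//B3LYP-D3(BJ)/def2-SVP in the gas phase goes with the less negative charge on C4 at the transition state, in the other two with the more negative: the two do not go one way together.

We move on to C5, the atom bearing the group that varies. In rising order of the charge on C5 at the transition state: the methylthio member, -0.21 e; the trifluoromethyl member, -0.11 e; the 2-thienyl member, -0.05 e; the methoxy member, 0.14 e. Does this charge go along with the barrier here?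

Among the four members, in three of the five pairs that differ in both, the lower barrier in electronic energy above the separated molecules at ωB97M-V/def2-TZVP//B3LYP-D3(BJ)/def2-SVP in the gas phase goes with the more negative charge on C5 at the transition state, in the other two with the more positive: the two do not go one way together.

Now the reaction energies. In rising order of the reaction energy in electronic energy between the separate, relaxed molecules of the two sides at ωB97M-V/def2-TZVP//B3LYP-D3(BJ)/def2-SVP in the gas phase: the methoxy member, -48.3 kcal/mol; the trifluoromethyl member, -45.0 kcal/mol; the methylthio member, -40.3 kcal/mol; the 2-thienyl member, -38.6 kcal/mol. Does the reaction energy go along with the barrier here?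

Among the four members, in four of the five pairs that differ in both, the lower barrier in electronic energy above the separated molecules at ωB97M-V/def2-TZVP//B3LYP-D3(BJ)/def2-SVP in the gas phase goes with the lower reaction energy between the separate, relaxed molecules of the two sides, in the other one with the higher.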